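`CC(=O)[C:6]#[N+:2][N-:3]C.C1CC1[C:7]#[CH:1]`

Notes to self on this step, structures before anything else. An acetyl group sits on C6, which is the carbon end of the chain C6, N2, N3. A methyl group sits on N3 at the other end of that chain, and N2 in the middle carries the formal positive charge while N3 carries the negative one. On the alkyne, a cyclopropyl ring sits on C7 and a hydrogen sits on C1. As drawn: `CC(=O)[C:6]#[N+:2][N-:3]C.C1CC1[C:7]#[CH:1]>>CC(=O)[c:6]1[n:2][n:3](C)[c:7](C2CC2)[cH:1]1`.

The step drawn here, read from left to right, is a 1,3-dipolar cycloaddition of a nitrile imine to an alkyne.

Reading the drawing: two bonds form, C6-C1 and N3-C7, and the ring of the product runs through C6, N2, N3, C7 and C1. C6-N2 is a triple bond on the left, and so is C1-C7; neither stays triple in that ring. The acetyl group stays on C6, and C1 with its hydrogen stands next to it. N3 keeps its methyl group and gets bonded to C7, so the methyl group and the cyclopropyl ring end up on adjacent ring atoms. What the drawing leaves open is the height of the barrier, the place of the transition state on the path, and the way C6-C1 and N3-C7 share that path.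

The setting, unless another is named: electronic energy, B3LYP-D3(BJ)/def2-SVP, the gas phase, with a barrier measured from the complex of the two partners. The bond orders are of Wiberg's kind, in the IAO basis and the charges are IAO charges.

Two distances to watch, C6-C1 and N3-C7: at 1% of the stretch of the path in which the bonds change, the electronic energy at B3LYP-D3(BJ)/def2-SVP in the gas phase is 7.5 kcal/mol above the complex of the two partners, with C6-C1 at 2.38 Å (bond order 0.11), N3-C7 at 3.07 Å (0.03).

How high is the transition state? The calculation gives a barrier of 8.2 kcal/mol at B3LYP-D3(BJ)/def2-SVP in the gas phase, in electronic energy, above the complex of the two partners. Beside it stands a barrier of 10.8 kcal/mol at ωB97M-V/def2-TZVP//B3LYP-D3(BJ)/def2-SVP in the gas phase, in electronic energy, above the complex of the two partners.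

Where does the transition state lie? 8% of the stretch of the path in which the bonds change lies before the transition state. Judged by how far the bond changes have come at the transition state, 10% on average (under 40% early, over 60% late), the transition state is early; the per cent of the stretch says where it lies on the way, which is another measure.

Do C6-C1 and N3-C7 change together or one after the other? Along the path C6-C1 changes before N3-C7. C6-C1 reaches half of its change at 24% of the stretch of the path in which the bonds change, and N3-C7 reaches half of its change at 70% of that stretch. The path runs in two stages through a single transition state, with no minimum between them.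

Now C6-C1 and N3-C7 again: at 98% of the stretch of the path in which the bonds change, the electronic energy at B3LYP-D3(BJ)/def2-SVP in the gas phase is 83.7 kcal/mol below the complex of the two partners, with C6-C1 at 1.42 Å (bond order 1.25), N3-C7 at 1.52 Å (1.12).

From the point at 98% of that stretch the energy has 22.5 kcal/mol yet to fall to the minimum at the product end of the path. The step has a reaction energy of -106.2 kcal/mol at B3LYP-D3(BJ)/def2-SVP in the gas phase, in electronic energy, between the minima at the two ends of the path.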